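Start with the bonds that have to be made and broken in `C[S:2][O:3][C@@H:5](c1ccccc1F)[C:7]#[CH:8]>>C[S@:2]([CH:8]=[C:7]=[CH:5]c1ccccc1F)=[O:3]`. As drawn, from left to right, this step is a [2,3]-sigmatropic rearrangement of a propargylic sulfenate to an allenyl sulfoxide. C8-S2 is the new bond, and C5-O3 is lost. What do you start from? The reactant, `[CH:8]#[C:7][C@@H:5]([O:3][S:2]C)c1ccccc1F`, is an open-chain sulfenate: S2 is bonded to a methyl group and to O3, and O3 is bonded to C5. As drawn, C5 is a stereocentre. It carries a hydrogen, a phenyl ring with a fluorine on the carbon next to the point of attachment, and the alkyne unit, in which C8-C7 is a triple bond and C8 is the terminal carbon with its one hydrogen. What do you end with? The product, `C[S@@:2](=[O:3])[CH:8]=[C:7]=[CH:5]c1ccccc1F`, is a sulfoxide in which S2 bears the methyl group, O3 and C8. How do the other bonds read on this side? O3-S2 rises to a double bond, and C7-C5 rises to a double bond. C8-C7 is drawn as a double bond here, which makes C8, C7 and C5 an allene. What sits at its two ends? C8 bears S2 and a hydrogen; C5 bears the fluorinated ring and a hydrogen. And the stereocentre? In the product as drawn, it is S2. Each reaction energy is taken between the reactant and the product, each at its lowest located minimum; electronic energies in the gas phase are used throughout; the two levels differ in how the energy is computed, not in the structures: the geometries are those of B3LYP-D3(BJ)/def2-SVP. This step's reaction energy reads -5.4 kcal/mol at M06-2X/def2-TZVP and -6.9 kcal/mol at ωB97M-V/def2-TZVP, a shift of -1.5 kcal/mol. For this class (138 counted steps), shifts run from -3.4 kcal/mol to -1.9 kcal/mol in eight cases of ten, with a median of -2.6 kcal/mol; this step is among those counted and lies over that span. With a further step of this class in hand, its reaction energy at M06-2X/def2-TZVP less 2.6 kcal/mol stands for the one at ωB97M-V/def2-TZVP, with a margin of 0.8 kcal/mol, as far as that span reaches from the median; the margin tells how well the one level can stand in for the other in this class, not how accurate either is. This step by the rule: -5.4 kcal/mol less 2.6 kcal/mol comes to -8.0 kcal/mol, where ωB97M-V/def2-TZVP gives -6.9 kcal/mol, 1.1 kcal/mol away, outside the margin; without the median shift the two values lie 1.5 kcal/mol apart.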